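I start at the reactant end of the path, where every bond is still as drawn on the left. The reaction is `CC[C:4](C)=[C:7]=O.N#Cc1cccc([CH:5]=[O:1])c1>>CC[C@:4]1(C)[C:7](=O)[O:1][C@@H:5]1c1cccc(C#N)c1`. The step drawn here, read from left to right, is a [2+2] cycloaddition of a ketene with a carbonyl compound to a beta-lactone.

I take the left side apart. The ketene is `CC[C:4](C)=[C:7]=O`. Its central carbon is C7. C7 is double-bonded to C4 and to an oxygen atom. C4 carries a methyl group and an ethyl group. The partner is `N#Cc1cccc([CH:5]=[O:1])c1`. This is an aldehyde on a benzene ring. C5 is the aldehyde carbon. It bears one hydrogen and is double-bonded to O1. The cyano group stands on the ring, meta to C5.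

Now the right side. The product is `CC[C@:4]1(C)[C:7](=O)[O:1][C@@H:5]1c1cccc(C#N)c1`. The ring of the product has four members. I walk round it: C4, C7, O1, C5, and back to C4. C7 keeps its outer oxygen as a carbonyl group. C4 now has four carbon neighbours: the methyl carbon, the ethyl carbon, C7 and C5. C5 keeps its hydrogen and its aryl ring. The cyano group is untouched. C4 and C5 are both stereocentres as drawn.

Now I can name the changes. Two bonds form. C4-C5 forms. C7-O1 forms. C4-C7 drops to a single bond. C5-O1 drops to a single bond. These four atoms are the ones I watch.

A drawing gives me no heights, so I need the calculation from here on. I fix my terms now. Energies are given in electronic energy at B3LYP-D3(BJ)/def2-SVP in the gas phase, unless something else is named, and a barrier is counted from the complex of the two partners. Also, the bond orders are of Wiberg's kind, in the IAO basis.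

I look at the pairs C4-C5 and C7-O1. 1% into the stretch of the path in which the bonds change, the electronic energy at B3LYP-D3(BJ)/def2-SVP in the gas phase stands at 15.8 kcal/mol above the complex of the two partners; C4-C5 is 2.60 Å long (bond order 0.05), C7-O1 is 2.30 Å long (0.06).

Where does the transition state lie? The transition state lies at 26% of the stretch of the path in which the bonds change. Judged by how far the bond changes have come, the transition state is early.

How high does the barrier stand? The calculation gives a 28.0 kcal/mol barrier in electronic energy above the complex of the two partners at B3LYP-D3(BJ)/def2-SVP in the gas phase. Beside it I set a 30.9 kcal/mol barrier in electronic energy above the complex of the two partners at ωB97M-V/def2-TZVP//B3LYP-D3(BJ)/def2-SVP in the gas phase.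

The path runs in one stage. I turn back to C4-C5 and C7-O1. 100% into the stretch of the path in which the bonds change, the electronic energy at B3LYP-D3(BJ)/def2-SVP in the gas phase stands at 6.4 kcal/mol below the complex of the two partners; C4-C5 is 1.62 Å long (bond order 0.90), C7-O1 is 1.39 Å long (0.98).

At 100% of that stretch the path is not yet at its end: the energy there lies 16.6 kcal/mol above the minimum at the product end of the path. For the step as a whole I write down a reaction energy of -23.0 kcal/mol in electronic energy between the minima at the two ends of the path at B3LYP-D3(BJ)/def2-SVP in the gas phase.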